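Nothing is to be taken on trust here, so begin with the structure at the reactant end, where every bond still stands as drawn. The reactant is `FC(F)(F)O[CH2:8][C:4]([CH:6]=[N+:3]=[N-:2])=[O:1]`. The carbonyl carbon C4 carries the oxygen O1, the methylene carbon C8 with its trifluoromethoxy group, and the carbon C6, which in turn holds the two nitrogens N3 and N2. The products are `[N:2]#[N:3]` and `FC(F)(F)O[CH2:8][CH:6]=[C:4]=[O:1]`.

What has to happen can be read from these drawings. C6-N3 breaks, and the two nitrogens leave as one molecule. C8-C4 breaks and C8-C6 forms, so the methylene group moves from the carbonyl carbon to its neighbour. C4-C6 rises to a double bond, and N2-N3 to a triple bond.

That list says what changes and is silent on everything else. Which questions are open? Does the nitrogen leave while the methylene group moves, or does one event precede the other? Where on the way does the transition state lie? How high is the barrier?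

To answer any of this, two conventions must be fixed. On the energies, what follows is electronic energy at B3LYP-D3(BJ)/def2-SVP in the gas phase wherever nothing else is named, with each barrier counted from the minimum at the reactant end of the path. On the bonds, the bond orders are of Wiberg's kind, in the IAO basis.

Now walk the path from the reactant end. What needs to be known near the start is where the three bonds around C6, C8 and C4 stand, and what the energy is there. In the calculation, 4% into the stretch of the path in which the bonds change, the electronic energy at B3LYP-D3(BJ)/def2-SVP in the gas phase stands at 22.6 kcal/mol above the minimum at the reactant end of the path; C8-C6 is 2.49 Å long (bond order 0.02), C8-C4 is 1.56 Å long (0.91), C6-N3 is 1.51 Å long (1.09).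

The next thing to know is the place of the top. According to the computed path, the transition state comes at 39% of the stretch of the path in which the bonds change. How is the molecule built at that place? There, 39% into the stretch of the path in which the bonds change, the electronic energy at B3LYP-D3(BJ)/def2-SVP in the gas phase stands at 49.0 kcal/mol above the minimum at the reactant end of the path; C8-C6 is 2.21 Å long (bond order 0.19), C8-C4 is 1.64 Å long (0.74), C6-N3 is 2.12 Å long (0.25).

A sceptic asks how much weight one number for the height can bear. The path's own top corresponds to a barrier in electronic energy above the minimum at the reactant end of the path at B3LYP-D3(BJ)/def2-SVP in the gas phase that comes to 49.0 kcal/mol. An energy from a second method on the same geometry yields a barrier in electronic energy above the minimum at the reactant end of the path at ωB97M-V/def2-TZVP//B3LYP-D3(BJ)/def2-SVP in the gas phase that comes to 40.5 kcal/mol.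

Now the question of sequence. It takes a mark on the path for each bond. For the departing nitrogen, C6-N3 is half changed at 19% of the stretch of the path in which the bonds change. For the bond that the migrating carbon gives up, C8-C4 is half changed at 58% of that stretch. For the bond that it makes, C8-C6 is half changed at 64% of that stretch. As for the nitrogen against the new carbon-carbon bond, along the path C6-N3 changes before C8-C6. As for the nitrogen against the old one, along the path C8-C4 lags behind C6-N3.

Is there a resting place somewhere between these events? By the computed profile, the path has a single stage.

What remains is to look beyond the top, toward the product end, at the distance of the nitrogen from C6 and at the place of C8 between its two carbon partners. On that side, 76% into the stretch of the path in which the bonds change, the electronic energy at B3LYP-D3(BJ)/def2-SVP in the gas phase stands at 25.4 kcal/mol above the minimum at the reactant end of the path; C8-C6 is 1.83 Å long (bond order 0.69), C8-C4 is 1.96 Å long (0.24), C6-N3 is 2.63 Å long (0.02).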